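Let us begin with what the forecaster has in view and what it lacks. It has the two structures and the list of bonds that change. It has no number from the calculation. We have the same drawing on our board: `C[c:7]1o[n:4](C)[c:2](=O)[n:3]1>>C[C:7]1([N:3]=[C:2]=O)O[N:4]1C`.

We read the left side slowly. The ring is five-membered: C7, the ring oxygen, N4, C2 and N3 in turn, with N3 closing back onto C7. C7 bears a methyl group, N4 bears a methyl group, and C2 bears a carbonyl oxygen. Now we read the right side. C7, the ring oxygen and N4 stand in a three-membered ring. C7 keeps its methyl group and also carries N3, and N3 is now the nitrogen of an isocyanate group whose central carbon is C2. Between the two drawings N4-C2 breaks and N4-C7 forms. C7-N3 drops to a single bond, and C2-N3 rises to a double bond. So the nitrogen with the methyl group leaves the carbonyl carbon and moves across the ring to the other ring carbon.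

Now we retell the forecaster's reasoning in short. The forecaster reasoned that the step would give up a delocalised ring and a stabilised carbonyl. It reasoned that the price would be a tight three-membered ring holding a weak nitrogen-oxygen bond. The new isocyanate group was expected to repay only part of that price. The forecaster concluded that the barrier would stand above the usual range for simple thermal rearrangements of such rings. The forecaster judged that the transition state would look more like the product than the reactant and so would be late. The forecaster pictured N4 bridging C2 and C7 in that late structure. It expected a stretched N4-C2 and an N4-C7 somewhat shorter than that.

Those expectations stay on the left of the board, and we now turn to the calculation. We settle our conventions: the level is ωB97M-V/def2-TZVP//B3LYP-D3(BJ)/def2-SVP in the gas phase and the energies are given in electronic energy, unless something else is named; a barrier is counted from the minimum at the reactant end of the path. The path has a single stage, with a single imaginary frequency of 480i cm-1.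

How high is the pass? For the climb from the ring the calculation gives a 69.5 kcal/mol barrier in electronic energy above the minimum at the reactant end of the path at ωB97M-V/def2-TZVP//B3LYP-D3(BJ)/def2-SVP in the gas phase. The blind forecast of 54.0 kcal/mol for the barrier in electronic energy above the minimum at the reactant end of the path at ωB97M-V/def2-TZVP//B3LYP-D3(BJ)/def2-SVP in the gas phase was 15.5 kcal/mol too low. One energy remains for the board, the balance of the whole step. The calculation assigns the step a 30.6 kcal/mol reaction energy in electronic energy between the minima at the two ends of the path at ωB97M-V/def2-TZVP//B3LYP-D3(BJ)/def2-SVP in the gas phase.

Now we leave the energies and walk round N4. What becomes of the bond it gives up? We begin from N4-C2 at 1.41 Å at the reactant end of the path. Next we write N4-C2 at 1.66 Å at the transition state. The forecast of 2.02 Å for N4-C2 was 0.36 Å too long. And what of the bond it takes up? The optimised structure at the far end has N4-C7 at 1.43 Å at the product end of the path. In passage we find N4-C7 at 1.68 Å at the transition state. The forecast of 1.88 Å for N4-C7 was 0.20 Å too long. Set side by side, N4-C7 at the transition state, 1.68 Å, and N4-C2, 1.66 Å, are about the same.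

Lengths tell us one thing, and a second measure helps. The bond orders are of Wiberg's kind, in the IAO basis and the charges are IAO charges, at B3LYP-D3(BJ)/def2-SVP. On that measure the pair around N4 shows a bond order of 0.52 for N4-C7 at the transition state and a bond order of 0.65 for N4-C2. The pair at N3 shows a bond order of 1.26 for C7-N3 and a bond order of 1.33 for C2-N3.

What do the atoms that exchange partners carry? The carbon taking up N4 shows a charge of 0.37 e on C7 at the reactant end of the path and a charge of 0.48 e on C7 at the transition state. The carbon letting N4 go shows a charge of 0.47 e on C2 at the reactant end of the path and a charge of 0.51 e on C2 at the transition state. The migrating nitrogen itself shows a charge of -0.04 e on N4 at the reactant end of the path and a charge of -0.07 e on N4 at the transition state.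

How is the motion over the pass shared out? N4-C7 makes up 73% of the stretching of the two forming and breaking bonds in the imaginary mode, and N4-C2 makes up 27% of the stretching of the two forming and breaking bonds in the imaginary mode.

One question is left on the board: where do the two bonds around N4 stand on their way from one drawing to the other? N4-C7 stands at 53% of its change in bond order at the transition state, and N4-C2 stands at 40% of its change in bond order. On average the two forming and breaking bonds stand at 46% of their change in bond order. The blind forecast that the transition state would be late does not hold: the saddle point is central.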